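The methyl member: `C[C@@H:1]1[CH2:4][C:2](=O)[O:9]1>>C[CH:1]=[CH2:4].O=[C:2]=[O:9]`. The 4-pyridyl member: `O=[C:2]1[CH2:4][C@H:1](c2ccncc2)[O:9]1>>O=[C:2]=[O:9].c1cc([CH:1]=[CH2:4])ccn1`. The two reactions shown share their class: either one, taken from left to right as drawn, is a loss of carbon dioxide from a beta-lactone ([2+2] cycloreversion to an alkene).

Both the methyl member and the 4-pyridyl member have one molecule on the left-hand side, a beta-lactone, whose four-membered ring holds three carbon atoms and one oxygen atom. Both have two molecules on the right-hand side: carbon dioxide and an alkene. The labels mean the same in each: C1 is the ring carbon that bears the varied group, C4 the methylene carbon, C2 the carbonyl carbon and O9 the ring oxygen. The bonds C4-C2 and C1-O9 stand on the left-hand side and are gone on the right-hand side. No bond on the right-hand side joins two atoms that are unconnected on the left-hand side. C4-C1 rises to a double bond, that of the alkene, and O9-C2 rises to a double bond in carbon dioxide. The one group that is changed sits on C1: a methyl group in the methyl member, and in the 4-pyridyl member a pyridine ring bonded through the ring carbon opposite its nitrogen. On the left-hand side this group stands on a ring atom whose neighbours in the ring are C4 and O9, with C2 opposite it. On the right-hand side it stands on the alkene carbon C1, next to C4.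

One definition serves both members: right-hand side less left-hand side, taken between the separate, relaxed molecules of the two sides; what is compared throughout is the electronic reaction energy in the gas phase; two reaction energies within 1.0 kcal/mol of each other are too close to call; otherwise the more negative one is named as the lower; structures are not part of the comparison: reactants and products are those optimised at B3LYP-D3(BJ)/def2-SVP for both levels. At B3LYP-D3(BJ)/def2-SVP, -7.6 kcal/mol is computed as the reaction energy of the methyl member, -11.8 kcal/mol as that of the 4-pyridyl member; the difference comes to 4.2 kcal/mol, and the lower value belongs to the 4-pyridyl member. Taken at ωB97M-V/def2-TZVP, the reaction energy is -6.8 kcal/mol in the methyl member's case and -10.2 kcal/mol in the 4-pyridyl member's; the difference comes to 3.4 kcal/mol, and the lower value belongs to the 4-pyridyl member. The difference, the 4-pyridyl member's reaction energy less the methyl member's, is what a formal exchange would cost or give: the 4-pyridyl member's reaction forwards together with the methyl member's backwards. On going from B3LYP-D3(BJ)/def2-SVP to ωB97M-V/def2-TZVP the reaction energy of the methyl member shifts by +0.8 kcal/mol, the one of the 4-pyridyl member by +1.6 kcal/mol; that takes the difference from -4.2 kcal/mol to -3.4 kcal/mol: a change of 0.8 kcal/mol. The count for this class covers 196 pairs built from 106 reactions: one reaction energy shifts by 1.2 kcal/mol and a pair's difference by 0.5 kcal/mol (median sizes); in eight pairs out of ten the difference changes by 0.9 kcal/mol at most; ranking is possible at B3LYP-D3(BJ)/def2-SVP for 140 pairs: at ωB97M-V/def2-TZVP the ranking comes out the same in 132, opposite in none, too close to call in 8; that count includes this pair. Looking ahead to the next pair of this class, take the difference as it stands at B3LYP-D3(BJ)/def2-SVP and use that value at ωB97M-V/def2-TZVP: eight pairs out of ten stay within 0.9 kcal/mol; the ranking is kept in 132 of 140 ranked pairs; for a single reaction energy the median shift is 1.2 kcal/mol, two times the difference's 0.5 kcal/mol or more; the counts compare one setting with the other and give no verdict on either level. The rule, applied to this pair, misses by 0.8 kcal/mol, within the 0.9 kcal/mol allowed; the 4-pyridyl member stays the lower member, at B3LYP-D3(BJ)/def2-SVP and at ωB97M-V/def2-TZVP.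

How often such an estimate holds was counted on some computed cases of the class; for further cases it may hold less often.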